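A: We stand at the reactant end of the path, with every bond of the ring still in place. The reaction as drawn is `CC(=O)O[C:4]1=[C:3](Cl)[C:1](=[O:9])[C:2](=[O:7])[O:8]1>>CC(=O)O[C:4]([C:3](Cl)=[C:1]=[O:9])=[O:8].[C-:2]#[O+:7]`.

A: As drawn, from left to right, this step is a loss of carbon monoxide from a furan-2,3-dione to an alpha-oxoketene.

B: Walk me round the ring on the left.

A: The reactant is a five-membered ring. Going round it we meet O8, C4, C3, C1 and C2, and then O8 again. C4 carries the acetoxy group and is double-bonded to C3, which carries the chlorine. C1 and C2 are neighbouring carbonyl carbons, with O9 on C1 and O7 on C2.

B: And which bonds have to go?

A: Two bonds break, both on C2. O8-C2 breaks, C2-C1 breaks, and C2 leaves with O7 as carbon monoxide, with C2-O7 rising to a triple bond.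

B: So C2 is the atom to watch. What becomes of the atoms left behind?

A: They form an open chain. O8 stays on C4, and O8-C4 rises to a double bond. C3-C4 drops to a single bond. C1-C3 rises to a double bond, and O9 stays on C1. The chlorine remains on C3, and the acetoxy group remains on C4.

B: On what footing do the numbers stand?

A: The level is B3LYP-D3(BJ)/def2-SVP in the gas phase and the energies are given in electronic energy, unless something else is named; a barrier is counted from the minimum at the reactant end of the path. By bond order is meant the Wiberg bond order in the IAO basis, by charge the IAO charge.

B: Where along the path does the transition state lie?

A: The transition state lies at 51% of the stretch of the path in which the bonds change. Judged by how far the bond changes have come, the transition state is late.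

B: What do O8-C2 and C2-C1 look like around that place?

A: At 50% of the stretch of the path in which the bonds change the electronic energy at B3LYP-D3(BJ)/def2-SVP in the gas phase is 22.8 kcal/mol above the minimum at the reactant end of the path, with O8-C2 at 2.17 Å (bond order 0.18), C2-C1 at 2.00 Å (0.41).

B: How high is the climb?

A: The calculation gives a barrier of 22.8 kcal/mol in electronic energy above the minimum at the reactant end of the path at B3LYP-D3(BJ)/def2-SVP in the gas phase. Beside it stands a barrier of 22.4 kcal/mol in electronic energy above the minimum at the reactant end of the path at ωB97M-V/def2-TZVP//B3LYP-D3(BJ)/def2-SVP in the gas phase.

B: Do O8-C2 and C2-C1 change together or one after the other?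

A: Along the path O8-C2 changes before C2-C1. In the calculation, O8-C2 is half changed at 20% of the stretch of the path in which the bonds change, and C2-C1 is half changed at 49% of that stretch. At the transition state, C2-C1 is less advanced than O8-C2. The path runs in one stage.

B: Stay with O8-C2 and C2-C1, and take me toward the far side of the path.

A: At 98% of the stretch of the path in which the bonds change the electronic energy at B3LYP-D3(BJ)/def2-SVP in the gas phase is 18.2 kcal/mol above the minimum at the reactant end of the path, with O8-C2 at 2.53 Å (bond order 0.06), C2-C1 at 2.65 Å (0.06). The point at 98% of that stretch is not the path's end: its energy stands 4.9 kcal/mol above the minimum at the product end of the path. The step carries a reaction energy in electronic energy between the minima at the two ends of the path at B3LYP-D3(BJ)/def2-SVP in the gas phase that comes to 13.3 kcal/mol.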